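I begin with what the forecaster could see. It could see the structures, the bonds that change, the level and the medium. It could see no number from the calculation. So I start from the same drawing.

The reaction as drawn is `C[C:6](C)=[CH2:2].C[N:3](N)[C:7](=O)O>>C[C:6](C)([CH2:2][C:7](=O)O)[N:3](C)N`. Partner A is `C[N:3](N)[C:7](=O)O`, which bears N3 and C7, and partner B is `[CH2:2]=[C:6](C)C`, which bears C2 and C6.

I read the atoms one at a time. N3 carries a methyl group, an amino group and C7. C7 carries a carbonyl oxygen and a hydroxyl group. C6 carries two methyl groups and is doubly bonded to the methylene carbon C2. In the product, C2 is joined to C7 and C6 is joined to N3. So C7-C2 forms. N3-C6 forms. N3-C7 breaks. C6-C2 drops to a single bond. N3, C7, C2 and C6 are the reacting atoms, and they form a ring of four atoms at the transition state. That much I can commit to from the drawing.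

Now the forecast. The forecaster reasoned that one four-center arrangement would carry all of these changes. It expected that geometry to bring an intrinsic penalty. It reasoned that the orbitals of a sigma bond and a pi bond could not overlap well at once. The forecaster thought that the two oxygen atoms would push positive character onto C7. The alkene should then attack through C2, and positive charge should land on the tertiary C6. The forecaster argued that this tertiary center would ease the climb. It judged that the cost of breaking the nitrogen-carbon bond and the four-center geometry would still dominate. The forecaster then guessed one figure for the barrier.

The forecaster reasoned that the exchange of bonds should be moderately exothermic, so the transition state should sit midway along the path. It expected a central transition state. It expected the new carbon-carbon bond to be closer to completion there, and it expected the new nitrogen-carbon bond to be looser. The forecaster guessed one length for each of these two bonds.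

I leave the forecast and turn to the calculation. I need the convention before any height: the level is ωB97M-V/def2-TZVP//B3LYP-D3(BJ)/def2-SVP in the gas phase and the energies are given in electronic energy, unless something else is named; a barrier is counted from the separated molecules.

How high is the climb? One answer is a barrier in electronic energy above the separated molecules at B3LYP-D3(BJ)/def2-SVP in the gas phase that comes to 51.5 kcal/mol. The answer that I carry forward is a barrier in electronic energy above the separated molecules at ωB97M-V/def2-TZVP//B3LYP-D3(BJ)/def2-SVP in the gas phase that comes to 55.1 kcal/mol. The blind forecast of 45.0 kcal/mol for the barrier in electronic energy above the separated molecules at ωB97M-V/def2-TZVP//B3LYP-D3(BJ)/def2-SVP in the gas phase was 10.1 kcal/mol too low.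

Next I split the climb between the partners: the 41.4 kcal/mol of electronic energy to distort partner A, the 16.4 kcal/mol of electronic energy to distort partner B and the electronic interaction energy of -6.3 kcal/mol between them add up to the barrier of 51.5 kcal/mol in electronic energy above the separated molecules at B3LYP-D3(BJ)/def2-SVP in the gas phase. Then I check the frontier orbitals. The gap from the HOMO of partner B to the LUMO of partner A at B3LYP-D3(BJ)/def2-SVP, 7.2 eV, is smaller than the gap from the HOMO of partner A to the LUMO of partner B at B3LYP-D3(BJ)/def2-SVP, 7.5 eV.

Now the saddle point itself. It has a single imaginary frequency of 598i cm-1. I go to the new carbon-carbon bond. The optimised structure has a C7-C2 distance of 1.84 Å at the transition state. The forecast of 2.10 Å for C7-C2 was 0.26 Å too long.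

I move to the other new bond. The same structure has an N3-C6 distance of 2.12 Å. The forecast of 2.30 Å for N3-C6 was 0.18 Å too long.

That leaves the bond that must break. The path has an N3-C7 distance of 1.39 Å at the reactant end of the path and an N3-C7 distance of 1.61 Å at the transition state. I commit to these lengths and look at the imaginary mode. Of the stretching of the three forming and breaking bonds in the imaginary mode, C7-C2 makes up 64%.

Lengths alone leave one question open: how far has each bond come? I fix the terms. The charges are IAO charges and the bond orders are of Wiberg's kind, in the IAO basis, at B3LYP-D3(BJ)/def2-SVP. At the saddle point the calculation has a bond order of 0.55 for C7-C2 at the transition state, a bond order of 0.34 for N3-C6 and a bond order of 0.73 for N3-C7. Between the molecules, partner B has given up 0.19 e of charge at the transition state, and partner A has taken up 0.19 e of charge at the transition state.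

Now I measure each bond against its own end point. C7-C2 has covered 57% of the way to its product bond order at the transition state. N3-C6 has covered 35% of the way to its product bond order. N3-C7 has covered 33% of the way to its product bond order. Along the path the bonds change in one stage. The three forming and breaking bonds have made 42% of their change in bond order on average at the transition state. The blind forecast that the transition state would be central holds: this is a central transition state.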